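A: Here is the step as drawn for the propyl member: `CCC[CH-:2][S@@+:6](C)[C:9](C)(C)[CH3:1]>>CCC[CH2:2][S:6]C.C[C:9](C)=[CH2:1]`. C2 bears the formal negative charge and is bonded to S6, the formally positive sulfur. S6 also carries a methyl group and the tert-butyl carbon C9, and C1 is one of the methyl carbons on C9.

B: What must happen to them?

A: H1 passes from C1 to C2: H1-C2 forms, H1-C1 breaks and C9-S6 breaks. The products are `CCCCSC` and `C=C(C)C`.

B: And the other member?

A: The 2-furyl member, `C[S@+:6]([CH-:2]c1ccco1)[C:9](C)(C)[CH3:1]`, differs only in the group on C2, where `CCC[CH-][S@@+](C)C(C)(C)C` has its propyl group. That group sits directly on an atom that receives a new bond.

B: What would one expect from the structures alone?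

A: The forecaster reasoned that the 2-furyl ring would spread the negative charge on C2 into the ring. It reasoned that this conjugation would be largely given up on the way to the transition state, and that the reactant would be lowered more than the transition state. The forecaster expected no delocalization with the propyl group and pictured a strongly basic carbanion high in energy. It expected the propyl member to have the lower barrier, and it guessed a figure for the gap.

B: And the calculation?

A: Unless something else is named, an energy here is an electronic energy at ωB97M-V/def2-TZVP on geometries from B3LYP-D3(BJ)/def2-SVP in the gas phase and a barrier is counted from the reactant at its lowest located minimum. The blind forecast that the propyl member would have the lower barrier holds: the barrier in electronic energy above the reactant at its lowest located minimum at ωB97M-V/def2-TZVP//B3LYP-D3(BJ)/def2-SVP in the gas phase for the propyl member, 18.9 kcal/mol, is lower than that for the 2-furyl member, 23.7 kcal/mol. As for the size of the difference, the blind forecast of 4.0 kcal/mol for the gap by which the propyl member would lie below the other, both barriers taken in electronic energy above the reactant at its lowest located minimum at ωB97M-V/def2-TZVP//B3LYP-D3(BJ)/def2-SVP in the gas phase, came out 0.8 kcal/mol too small, which counts as a hit. In the calculation, the barrier in electronic energy above the reactant at its lowest located minimum at ωB97M-V/def2-TZVP//B3LYP-D3(BJ)/def2-SVP in the gas phase of the propyl member lies 4.8 kcal/mol below that of the 2-furyl member.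

B: And at the geometry's own level?

A: There, the barrier in electronic energy above the reactant at its lowest located minimum at B3LYP-D3(BJ)/def2-SVP in the gas phase for the 2-furyl member, 14.1 kcal/mol, is higher than that for the propyl member, 9.2 kcal/mol.

B: Now the transition states. Where do they stand on the path?

A: The transition state is early in both members. Bond orders are Wiberg bond orders in the IAO basis, at B3LYP-D3(BJ)/def2-SVP. The varied group stands on C2. The bond to ask about next is H1-C2. Here H1-C2 at the transition state of the 2-furyl member, 1.71 Å, is shorter than that bond at the transition state of the propyl member, 1.78 Å.

B: And H1-C1, the bond the hydrogen leaves?

A: The two members are about the same in the H1-C1 distance, the share of its change in bond order that H1-C2 has made and the share of its change in bond order that H1-C1 has made, all at the transition state. Within each member, H1-C2 at the transition state of the propyl member, 1.78 Å, is longer than H1-C1, 1.19 Å, and H1-C2 at the transition state of the 2-furyl member, 1.71 Å, is longer than H1-C1, 1.21 Å. As for progress, at the transition state of the propyl member, H1-C1 and H1-C2 are about equally far along, and at the transition state of the 2-furyl member, H1-C1 and H1-C2 are about equally far along.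

B: That leaves C9-S6. How far has it come?

A: The share of its change in bond order that C9-S6 has made at the transition state of the 2-furyl member, 57%, is larger than that at the transition state of the propyl member, 44%. Beside the transfer of H1, at the transition state of the propyl member, C9-S6 is further along than H1-C2, and C9-S6 is further along than H1-C1 at the transition state of the propyl member. The 2-furyl member has the same order: C9-S6 is further along than H1-C2 at the transition state of the 2-furyl member, and C9-S6 is further along than H1-C1 at the transition state of the 2-furyl member.

B: Where does each step end?

A: The reaction energy in electronic energy between the separate, relaxed molecules of the two sides at ωB97M-V/def2-TZVP//B3LYP-D3(BJ)/def2-SVP in the gas phase for the 2-furyl member, -22.3 kcal/mol, is higher than that for the propyl member, -31.3 kcal/mol.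

B: And the length of C9-S6?

A: C9-S6 at the transition state of the propyl member, 2.42 Å, is shorter than that bond at the transition state of the 2-furyl member, 2.54 Å.

B: Does that distance at the transition state go along with the barrier?

A: In this pair the lower barrier in electronic energy above the reactant at its lowest located minimum at ωB97M-V/def2-TZVP//B3LYP-D3(BJ)/def2-SVP in the gas phase goes with the shorter C9-S6 distance at the transition state.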